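The two reactants are propane, `C[CH2:7]C`, and the cumulene `[H]/[N:9]=[C:8](\C)[N:6]=[C:4]=N`. C7 is the central carbon of propane; it bears two methyl groups and the hydrogen H7. In the other reactant C4 is bonded on one side to a terminal nitrogen and on the other to N6. N6 is attached to C8, which bears a methyl group and the imine nitrogen N9. In the product, `[H]/N=[C:4](\[N:6]=[C:8](\C)[NH2:9])[CH:7](C)C`, the isopropyl carbon C7 is attached to C4 and the former H7 is attached to N9. Two bonds form, C7-C4 and N9-H7, and one bond, C7-H7, breaks. Among the skeleton bonds, C8-N9 drops to a single bond, C8-N6 rises to a double bond, and C4-N6 drops to a single bond. The reacting atoms C7, H7, N9, C8, N6 and C4 form a ring of six atoms at the transition state.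

The forecaster reasoned that an alkane offers no pi bond to support such a transfer. It reasoned that a strong bond between a secondary carbon and hydrogen would have to be cleaved without radical or metal assistance, so the barrier should be high. The two methyl groups on C7 were expected to help only a little. The forecaster pictured the light hydrogen as close to N9 at the saddle point, while the contact between C7 and C4 should still be long. The hydrogen transfer to N9 was therefore expected to be further along than the carbon-carbon bond.

The saddle point and the energies are the RGD1 data set's: electronic energies at B3LYP-D3/TZVP in the gas phase, each side as the set optimised it, each molecule on its own. The set assigned the saddle point to this reaction with a trained classifier and reports no path followed from it at a DFT level. Bond orders (Wiberg, IAO basis) and IAO charges are ours, at B3LYP-D3(BJ)/def2-SVP on the set's geometries. The optimised saddle point has 2.31 Å for C7-C4 and 1.30 Å for N9-H7 and 1.43 Å for C7-H7 at the transition state. For the carbon-carbon contact, the forecast of 2.20 Å for C7-C4 is 0.11 Å shorter than the calculated value and counts as a hit. The forecast of 1.32 Å for N9-H7 is 0.02 Å longer than the calculated value and counts as a hit. How far has each bond come? In shares of the change, C7-C4 has made 33% of its change in bond order, and N9-H7 has made 49% of its change in bond order. For the breaking bond, C7-H7 has made 59% of its change in bond order. Between the two forming bonds, the blind forecast that N9-H7 would be further along than C7-C4 at the transition state holds: N9-H7 is further along than C7-C4 at the transition state. Over the whole set, the three forming and breaking bonds have made 47% of their change in bond order on average at the transition state, and the transition state is central. The skeleton of the ring shows a C8-N9 bond order of 1.54 at the transition state, a C8-N6 bond order of 1.29 and a C4-N6 bond order of 1.50. How high is the climb? The calculation finds a barrier of 49.5 kcal/mol above the separate reactants. On this height, the blind forecast of 43.0 kcal/mol for the barrier lies 6.5 kcal/mol under the calculated value. The comparison of the two sides comes out as a reaction energy of -21.0 kcal/mol. The way back has a 70.5 kcal/mol reverse barrier above the product.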